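`Fc1ccc(/[CH:3]=[CH:5]/[CH2:8][N:7]=[N+:6]=[N-:1])cc1`

On the left of the reaction as drawn, C3 carries a para-fluorophenyl group and C8 carries the azide group, with C5 between them: `Fc1ccc(/[CH:3]=[CH:5]/[CH2:8][N:7]=[N+:6]=[N-:1])cc1>>Fc1ccc([C@H:3]([N:1]=[N+:6]=[N-:7])[CH:5]=[CH2:8])cc1`. The step drawn here, read from left to right, is a [3,3]-sigmatropic shift of an allylic azide (Winstein rearrangement).

The reactant is an allylic azide. C3 and C5 each bear one hydrogen and share a double bond, drawn trans, with the para-fluorophenyl group on C3 and the methylene carbon C8 on C5. C8 holds two hydrogens and is bonded to N7, the inner atom of the nitrogen chain N7, N6, N1; N6 bears the positive formal charge and N1, at the free end, the negative one. The product is also an allylic azide, an isomer of the reactant. Here C3 is a stereocentre drawn with one configuration, bearing hydrogen, the para-fluorophenyl group, C5 and N1. C5 and C8 form a vinyl group, with C8 as its methylene end and no nitrogen on it. The outer atoms of the nitrogen chain have exchanged roles: N1 is the inner atom, and N7 stands at the free end with the negative formal charge. The new bond is N1-C3, and N7-C8 is lost. C5-C3 drops to a single bond, and C8-C5 rises to a double bond.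

Each reaction energy is taken between the reactant and the product, each at its lowest located minimum; one set of geometries, optimised at B3LYP-D3(BJ)/def2-SVP, serves both levels; the energies are electronic, in the gas phase. This step's reaction energy reads 4.5 kcal/mol at B3LYP-D3(BJ)/def2-SVP and 2.6 kcal/mol at ωB97M-V/def2-TZVP; the shift is -1.9 kcal/mol. For this class (108 counted steps), the shift has a median of -1.6 kcal/mol, eight of ten from -2.5 kcal/mol to -0.5 kcal/mol; this step, one of those counted, lies inside that span. As to a further step of the class, take 1.6 kcal/mol off its reaction energy at B3LYP-D3(BJ)/def2-SVP to estimate the one at ωB97M-V/def2-TZVP, with a margin of 1.1 kcal/mol (how far that span reaches from its median); the margin tells how well the one level can stand in for the other in this class, not how accurate either is. For this step the rule yields 4.5 kcal/mol less 1.6 kcal/mol, that is 2.9 kcal/mol, where ωB97M-V/def2-TZVP gives 2.6 kcal/mol; the two values lie 0.3 kcal/mol apart, inside the margin.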